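`CC[N+:7]([B-:8](F)(F)[CH2:4][CH:5]=[CH2:3])=[C:9](C)C>>CC[N:7]([B:8](F)F)[C:9](C)(C)[CH2:3][CH:5]=[CH2:4]`

`C[C:9](C)=[N+:7](C1CC1)[B-:8](F)(F)[CH2:4][CH:5]=[CH2:3]>>C[C:9](C)([CH2:3][CH:5]=[CH2:4])[N:7](C1CC1)[B:8](F)F`

One class holds both reactions shown: taken from left to right as drawn, either one is a transfer of the allyl group from boron to the imine carbon within the adduct of an allylborane with an imine, over a ring of six, giving an aminoborane.

Both members are built around a boron, B8, with two fluorines and an allyl chain, bound to the nitrogen N7 of an imine whose carbon C9 holds two methyl groups. On the left-hand side of each reaction stands that adduct, with a positive formal charge on N7 and a negative one on B8. The chain runs from C4 on boron through C5 to the end carbon C3, with a double bond at C3-C5 and another at N7-C9. On the right-hand side stands an uncharged aminoborane, in which C9 carries N7, its two methyl groups and the chain. The new bond is C3-C9, and C4-B8 is lost. C5-C4 rises to a double bond, which makes C4 the end of the chain. C3-C5 drops to a single bond, and N7-C9 drops to a single bond. One group is changed: the ethyl member has an ethyl group on N7, the cyclopropyl member a cyclopropyl group, a ring of three carbons bound through one ring carbon. On both sides of each reaction that group sits directly on N7, an atom whose bonds change, next to C9 and B8.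

A reaction energy is, for both members, the difference between the reactant and the product, each at its lowest located minimum, left-hand side subtracted from right-hand side; only the medium changes; the reaction energies stay electronic and at B3LYP-D3(BJ)/def2-SVP; which member has the lower, that is the more negative, reaction energy is said only for differences above 1.0 kcal/mol; the structures of reactants and products were optimised once, in the gas phase, and both media use them.

In the gas phase the ethyl member shows a reaction energy of -12.7 kcal/mol, the cyclopropyl member one of -15.4 kcal/mol: a difference of 2.7 kcal/mol, and the cyclopropyl member lies lower.

In a conductor-like polarizable continuum model of toluene, -9.1 kcal/mol is computed as the reaction energy of the ethyl member, -11.9 kcal/mol as that of the cyclopropyl member: the cyclopropyl member is lower in reaction energy by 2.8 kcal/mol.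

Run the cyclopropyl member's reaction forwards and the ethyl member's backwards, on paper: the energy of that exchange is the cyclopropyl member's reaction energy less the ethyl member's.

The ethyl member's reaction energy shifts by +3.6 kcal/mol between the gas phase and the conductor-like model of toluene; the cyclopropyl member's shifts by +3.5 kcal/mol; the difference was -2.7 kcal/mol and becomes -2.8 kcal/mol: a change of 0.1 kcal/mol.

For this class the count runs over 182 pairs, which draw on 134 reactions: one reaction energy shifts by 3.0 kcal/mol and a pair's difference by 0.3 kcal/mol (median sizes); in eight pairs out of ten the difference changes by 0.6 kcal/mol at most; of 102 pairs with a lower member in the gas phase, that member is still the lower in the conductor-like model of toluene in 95, the other one in none, and the call is too close in 7; this pair was itself counted for the class.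

In the case of one more pair from this class, the difference in the gas phase is kept as the estimate in the conductor-like model of toluene, with 0.6 kcal/mol either way covering eight cases out of ten; in 95 of the 102 ranked pairs the lower member stays the same; a difference changes by 0.3 kcal/mol in the median, a reaction energy on its own shifts by 3.0 kcal/mol: at least twice as much; whether the continuum model is right in itself, these counts do not say.

This pair's own difference changes by 0.1 kcal/mol between the two settings, within the rule's 0.6 kcal/mol; and the cyclopropyl member keeps the lower reaction energy from the gas phase to the conductor-like model of toluene.

How often such an estimate holds was counted on some computed cases of the class; for further cases it may hold less often.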